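`Fc1c(F)c(F)c(N2C[C:9](=[O+:4][O-:1])C2)c(F)c1F`

Start with what the drawing itself commits to, and with nothing else. A four-membered ring holds one nitrogen, two methylene carbons and C9. The nitrogen bears a benzene ring with five fluorine atoms on it. C9 has the two methylene carbons as neighbours and a double bond to O4. O4 carries a formal positive charge; O1, bonded to O4 alone, carries a formal negative charge. The reaction as drawn is `Fc1c(F)c(F)c(N2C[C:9](=[O+:4][O-:1])C2)c(F)c1F>>Fc1c(F)c(F)c(N2C[C:9]3(C2)[O:1][O:4]3)c(F)c1F`. The step drawn here, read from left to right, is a closure of a carbonyl oxide to a dioxirane. On the right of the arrow the formal charges are gone, and C9, O1 and O4 make up a three-membered ring that shares C9 with the four-membered ring. Read atom by atom, C9-O1 forms and C9-O4 drops to a single bond. The methylene carbons, the nitrogen and the fluorinated ring are drawn alike on both sides.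

The drawing gives no heights and no distances, and a careful reader accepts none on its behalf. The terms of the count come next. The level is B3LYP-D3(BJ)/def2-SVP in the gas phase, the energies are given in electronic energy and a barrier is counted from the minimum at the reactant end of the path, unless something else is named. Bond orders are Wiberg bond orders in the IAO basis.

How high does the calculated path climb from `[O-][O+]=C1CN(c2c(F)c(F)c(F)c(F)c2F)C1`? It has an 18.7 kcal/mol barrier in electronic energy above the minimum at the reactant end of the path at B3LYP-D3(BJ)/def2-SVP in the gas phase. Beside it stands a 15.7 kcal/mol barrier in electronic energy above the minimum at the reactant end of the path at ωB97M-V/def2-TZVP//B3LYP-D3(BJ)/def2-SVP in the gas phase. And where on the way does the transition state lie? Judged by how far the bond change has come at the transition state, 11% (under 40% early, over 60% late), the transition state is early; the per cent of the stretch says where it lies on the way, which is another measure. The path runs in one stage.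

Take nothing about the bonds from these figures; look at the atoms themselves. The bond to watch is C9-O1, which the left side of the drawing lacks altogether. How far apart are C9 and O1 on the climb? At 3% of the stretch of the path in which the bonds change, the electronic energy at B3LYP-D3(BJ)/def2-SVP in the gas phase is 18.7 kcal/mol above the minimum at the reactant end of the path, with C9-O1 at 1.98 Å (bond order 0.36). At which point has C9-O1 made half of its change? C9-O1 has made half of its change by 39% of the stretch of the path in which the bonds change. And what of C9-O1 deeper into the stretch? At 72% of the stretch of the path in which the bonds change, the electronic energy at B3LYP-D3(BJ)/def2-SVP in the gas phase is 0.7 kcal/mol below the minimum at the reactant end of the path, with C9-O1 at 1.59 Å (bond order 0.83).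

The point at 72% of that stretch is not the path's end: its energy stands 24.6 kcal/mol above the minimum at the product end of the path. The calculation gives a -25.3 kcal/mol reaction energy in electronic energy between the minima at the two ends of the path at B3LYP-D3(BJ)/def2-SVP in the gas phase.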